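The forecaster thought first of a shift of the allyl group from oxygen to the neighbouring ring carbon, passing through a ring of six atoms. The drawn structures say as much. In `O=[N+]([O-])[c:3]1[cH:2][cH:13][c:8]([O:6][CH2:11][CH:9]=[CH2:4])[cH:1][cH:7]1` the allyl chain hangs on O6 through C11, and in `O=[N+]([O-])[C:3]1=[CH:2][C@@H:13]([CH2:4][CH:9]=[CH2:11])[C:8](=[O:6])[CH:1]=[CH:7]1` it hangs on C13 through C4. So C13-C4 forms and O6-C11 breaks. C8-O6 rises to a double bond, the allyl double bond moves from C9-C4 to C9-C11, and the ring of the product is drawn with a carbonyl group and two carbon-carbon double bonds.

How high should the climb be? The forecaster reasoned that the benzene ring would have to give up its special stability on the way to the dienone. It expected this cost to push the barrier above that of a comparable ether without a benzene ring. The forecaster argued that the nitro group opposite the ether oxygen would draw electron density out of the ring. It reasoned that C13 would then be a poorer nucleophile toward C4, and, mistakenly, that the oxygen lone pair would push less readily into the ring (a para nitro group in fact draws that lone pair further in). The forecaster expected a small addition to the barrier from this.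

What should the two changing bonds look like at the top? The forecaster pictured a saddle point of dissociative character. It expected the cleavage at oxygen to run ahead of the carbon-carbon closure. Both distances should then still be long, with the forming one expected to be the longer of the two.

Where on the path should the saddle point lie? The forecaster thought that a product less stable than the reactant would shift it somewhat past the midpoint. It judged that two distances still remote from their final values would hold it near the middle. Its guess was central.

Now the calculation, geometry to begin with. The reacting atoms form a chair-shaped ring of six atoms, and the path runs in one stage. The saddle point found by the calculation has lengths of 2.21 Å for C13-C4 and 2.17 Å for O6-C11 at the transition state. For scale, the calculation gives O6-C11 measuring 1.43 Å at the reactant end of the path and C13-C4 measuring 1.57 Å at the product end of the path.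

How far has each bond gone? Here by bond order is meant the Wiberg bond order in the IAO basis, by charge the IAO charge, at B3LYP-D3(BJ)/def2-SVP. By the calculation, O6-C11 stands at 72% of its change in bond order at the transition state, while C13-C4 stands at 39% of its change in bond order. Over both, the two forming and breaking bonds have made 55% of their change in bond order on average.

What happens to the oxygen on the way? The calculation assigns it a charge of -0.32 e on O6 at the reactant end of the path and then a charge of -0.44 e on O6 at the transition state.

For the energies a convention is needed: unless something else is named, an energy here is a free energy (low modes after Grimme, 1 atm) at ωB97M-V/def2-TZVP on geometries from B3LYP-D3(BJ)/def2-SVP in the gas phase, and a barrier is counted from the minimum at the reactant end of the path. The calculation gives a 39.9 kcal/mol barrier in free energy (low modes after Grimme, 1 atm) above the minimum at the reactant end of the path at ωB97M-V/def2-TZVP//B3LYP-D3(BJ)/def2-SVP in the gas phase. For the dienone it gives a reaction energy of 12.2 kcal/mol in free energy (low modes after Grimme, 1 atm) between the minima at the two ends of the path at ωB97M-V/def2-TZVP//B3LYP-D3(BJ)/def2-SVP in the gas phase.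

The guesses can now be taken one at a time. On the carbon-carbon distance, the blind forecast of 2.22 Å for C13-C4 at the transition state came out 0.01 Å too long, which counts as a hit. On the carbon-oxygen distance, the forecast of 2.02 Å for O6-C11 came out 0.15 Å too short, which counts as a hit. On the place of the saddle point, the blind forecast that the transition state would be central holds: the transition state is central. On the height of the climb, the blind forecast of 35.0 kcal/mol for the barrier in free energy (low modes after Grimme, 1 atm) above the minimum at the reactant end of the path at ωB97M-V/def2-TZVP//B3LYP-D3(BJ)/def2-SVP in the gas phase came out 4.9 kcal/mol too low.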